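`CC(=O)/[CH:3]=[N+:6](\C)[CH2-:5].CO[CH:2]=[CH2:1]`

An acetyl group sits on C3 in the first partner of `CC(=O)/[CH:3]=[N+:6](\C)[CH2-:5].CO[CH:2]=[CH2:1]>>CO[C@H:2]1[CH2:5][N:6](C)[C@H:3](C(C)=O)[CH2:1]1`. C3 is joined by a double bond to N6, which carries a methyl group and a formal positive charge. N6 also carries C5, a methylene end with a formal negative charge and no other group on it. The reacting chain of this partner is thus C3, N6 and C5, with N6 in the middle. The second partner, `[CH2:1]=[CH:2]OC`, has two alkene carbons: C2 bears a methoxy group through its oxygen, and C1 bears only hydrogens.

As drawn, from left to right, this step is a 1,3-dipolar cycloaddition of an azomethine ylide to an alkene.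

Two bonds form as drawn. C3-C1 joins the carbon with the acetyl group to the alkene carbon that bears only hydrogens, and C5-C2 joins the methylene end to the carbon with the methoxy group. C1-C2 drops to a single bond, and so does C3-N6. The product `CO[C@@H:2]1[CH2:1][C@@H:3](C(C)=O)[N:6](C)[CH2:5]1` holds a five-membered ring. In that ring C1 links C3 and C2, and C5 links C2 and N6. The acetyl group still stands on C3 and the methoxy group on C2, and the carbonyl group is drawn alike on both sides.

Between the drawn ends, three things stay open: where the transition state lies, how high it stands, and how far the forming bonds have come there. Here the level is B3LYP-D3(BJ)/def2-SVP in the gas phase, energies are told in electronic energy and a barrier is measured from the complex of the two partners, save where something else is named. By bond order is meant the Wiberg bond order in the IAO basis.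

C3-C1 and C5-C2 are the two bonds to watch. Where do their atoms stand partway up the climb? At 26% of the stretch of the path in which the bonds change, the electronic energy at B3LYP-D3(BJ)/def2-SVP in the gas phase is 6.5 kcal/mol above the complex of the two partners, with C3-C1 at 2.52 Å (bond order 0.15), C5-C2 at 2.49 Å (0.17).

Where does the transition state lie? The transition state lies at 42% of the stretch of the path in which the bonds change.

How high is it? The calculation finds an 8.5 kcal/mol barrier at B3LYP-D3(BJ)/def2-SVP in the gas phase, in electronic energy, above the complex of the two partners. Beside it stands a 10.5 kcal/mol barrier at ωB97M-V/def2-TZVP//B3LYP-D3(BJ)/def2-SVP in the gas phase, in electronic energy, above the complex of the two partners.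

How far have the two forming bonds come at the transition state, and is that early or late? Early or late is judged here by the bond orders: on average the two forming bonds have come 32% of their way at the transition state (early under 40%, late over 60%), which makes it early; the place on the way, in per cent of the stretch, is a second measure. The path has a single stage.

Now the atoms C1, C2, C3 and C5 once more. How do C3-C1 and C5-C2 stand near the close of the stretch in which the bonds change? At 99% of the stretch of the path in which the bonds change, the electronic energy at B3LYP-D3(BJ)/def2-SVP in the gas phase is 31.1 kcal/mol below the complex of the two partners, with C3-C1 at 1.71 Å (bond order 0.90), C5-C2 at 1.64 Å (0.92). At 99% of that stretch the path is not yet at its end: the energy there lies 8.0 kcal/mol above the minimum at the product end of the path. The step as a whole comes with a -39.1 kcal/mol reaction energy at B3LYP-D3(BJ)/def2-SVP in the gas phase, in electronic energy, between the minima at the two ends of the path. On the same geometries the more reliable ωB97M-V/def2-TZVP gives this step a reaction energy of -48.8 kcal/mol.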